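`Br[C:5]#[N+:3][O-:4].C/[CH:1]=[CH:2]/CO`

Two bonds have to be made in this step, C5-C2 and O4-C1, and none is drawn as broken outright, as you can read from the labels in `Br[C:5]#[N+:3][O-:4].C/[CH:1]=[CH:2]/CO>>C[C@H:1]1[O:4][N:3]=[C:5](Br)[C@@H:2]1CO`. Notice also that C2-C1 drops to a single bond, and that C5-N3, drawn triple on the left, stands double on the right.

What are you looking at on the left? Start with the molecule that holds the bromine. C5 carries that bromine and is joined by a triple bond to N3. N3 bears a positive formal charge and is joined to O4, which bears a negative one. Now the second molecule. C1 carries a methyl group, C2 carries a hydroxymethyl group, and a double bond joins C1 to C2.

What is joined to what on the right? Follow the ring round and you pass C1, O4, N3, C5 and C2 and are back at C1: a ring of five atoms. C5 still holds the bromine, C2 still holds the hydroxymethyl group, C1 still holds the methyl group, and the formal charges are gone.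

As drawn, from left to right, this step is a 1,3-dipolar cycloaddition of a nitrile oxide to an alkene.

Now you want numbers, and two conventions go with them. First the energies: what follows is electronic energy at B3LYP-D3(BJ)/def2-SVP in the gas phase, with each barrier counted from the complex of the two partners, wherever nothing else is named. Then the bonds: by bond order is meant the Wiberg bond order in the IAO basis, by charge the IAO charge.

With that in hand, you walk the path from the reactant end. Where does the transition state lie? The transition state comes at 26% of the stretch of the path in which the bonds change. How high does it stand? In the calculation you meet a 13.5 kcal/mol barrier at B3LYP-D3(BJ)/def2-SVP in the gas phase, in electronic energy, above the complex of the two partners, and right beside it a 16.6 kcal/mol barrier at ωB97M-V/def2-TZVP//B3LYP-D3(BJ)/def2-SVP in the gas phase, in electronic energy, above the complex of the two partners. How far have the forming bonds come at that point? The two forming bonds have made 22% of their change in bond order at the transition state, on average: by that measure (under 40% early, over 60% late) it is early; where it lies on the way, in per cent of the stretch, is another measure. The path has a single stage.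

Walk on now and keep your eye on C5-C2 and O4-C1. Once 52% of the stretch of the path in which the bonds change lies behind, the electronic energy at B3LYP-D3(BJ)/def2-SVP in the gas phase has come to 4.7 kcal/mol above the complex of the two partners; C5-C2 measures 1.91 Å (bond order 0.65), O4-C1 measures 2.24 Å (0.43). Look again at C5-C2 and O4-C1. Once 99% of that stretch lies behind, the energy has come to -35.2 kcal/mol; C5-C2 measures 1.55 Å (bond order 0.96), O4-C1 measures 1.63 Å (0.82).

The path goes on beyond the point at 99% of that stretch: the energy there is still 9.6 kcal/mol above the minimum at the product end of the path. The calculation gives a -44.8 kcal/mol reaction energy at B3LYP-D3(BJ)/def2-SVP in the gas phase, in electronic energy, between the minima at the two ends of the path. On the same geometries the more reliable ωB97M-V/def2-TZVP gives this step a reaction energy of -54.2 kcal/mol.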